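`C=[C:2]([CH:5]=O)[CH:1](O)[NH2:7]`

Let us start with the bonds. N7-C5 forms. C2-C5 breaks, and C1-N7 breaks as well. C1-C2, drawn single in the starting material, rises to a double bond in one of the products. That is the whole bookkeeping, and we can put the structures next to it on the board.

The reactant is `C=[C:2]([CH:5]=O)[CH:1](O)[NH2:7]`. C2 is the central carbon: it carries a terminal methylene end through a double bond, the aldehyde carbon C5, and C1. C1 in turn carries a hydroxyl group and the amino nitrogen N7. The products are `C=[C:2]=[CH:1]O` and `O=[CH:5][NH2:7]`. So the amino group leaves C1 and ends up on the aldehyde carbon, and the aldehyde carbon leaves C2 and takes the nitrogen with it. What stays is a chain of three carbons with two double bonds meeting at C2, and a hydroxyl group still on C1.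

If we trace the reacting atoms round, we go C1, C2, C5, N7 and back to C1. The reacting atoms form a ring of four atoms at the transition state.

Now the questions we want to put. Do the three bond changes happen in one go, or one after the other? Where along the way does the transition state lie? And how high is the climb?

We need two conventions on the board. For the bonds, by bond order is meant the Wiberg bond order in the IAO basis, by charge the IAO charge. For the energies, energies are given in electronic energy at B3LYP-D3(BJ)/def2-SVP in the gas phase, unless something else is named, and a barrier is counted from the minimum at the reactant end of the path.

Let us walk along the path and stop in the middle of it, where we can look at all three forming or breaking edges of the ring at once. What does nitrogen hold on to there, and what does C5 hold on to? The calculation gives us this stop: 51% into the stretch of the path in which the bonds change, the electronic energy at B3LYP-D3(BJ)/def2-SVP in the gas phase stands at 57.3 kcal/mol above the minimum at the reactant end of the path; N7-C5 is 1.57 Å long (bond order 0.78), C2-C5 is 1.59 Å long (0.81), C1-N7 is 2.09 Å long (0.43).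

Where is the top from here? According to the calculation, the transition state comes at 55% of the stretch of the path in which the bonds change.

Next we look at the edge of the ring between C2 and C5, and at whether nitrogen still has any contact with C1. For that we move on, past the top, to a second stop on the product side. There, 75% into the stretch of the path in which the bonds change, the electronic energy at B3LYP-D3(BJ)/def2-SVP in the gas phase stands at 53.4 kcal/mol above the minimum at the reactant end of the path; N7-C5 is 1.47 Å long (bond order 0.95), C2-C5 is 1.89 Å long (0.42), C1-N7 is 2.55 Å long (0.05).

With the two stops side by side, everybody can read each bond across for themselves. On the matter of sequence, the calculation says that along the path N7-C5 changes before C2-C5. For the other breaking bond it says that along the path C2-C5 lags behind C1-N7. As for the overall shape, the path runs in one stage.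

That leaves the height. For the path we have just walked, the calculation gives a barrier of 57.9 kcal/mol in electronic energy above the minimum at the reactant end of the path at B3LYP-D3(BJ)/def2-SVP in the gas phase. On the same geometries, the second method gives a barrier of 63.5 kcal/mol in electronic energy above the minimum at the reactant end of the path at ωB97M-V/def2-TZVP//B3LYP-D3(BJ)/def2-SVP in the gas phase.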